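`O=c1o[cH:4][cH:9][cH:1][c:3]1C(F)(F)F.[CH:8]#[CH:6]>>O=C1O[C@H:4]2[CH:9]=[CH:1][C@:3]1(C(F)(F)F)[CH:8]=[CH:6]2`

`O=c1o[cH:4][cH:9][cH:1][c:3]1C(F)(F)F.CC(C)(C)[C:8]#[CH:6]>>CC(C)(C)[C:8]1=[CH:6][C@H:4]2OC(=O)[C@:3]1(C(F)(F)F)[CH:1]=[CH:9]2`

The two reactions shown share their class: either one, taken from left to right as drawn, is a Diels-Alder reaction of a 2-pyrone with an alkyne.

Both the hydrogen member and the tert-butyl member have the same pyrone on the left-hand side: a six-membered ring of C3, C1, C9, C4, the ring oxygen and the carbonyl carbon, with a trifluoromethyl group on C3 and the ring oxygen bonded to C4. Beside it stands an alkyne, C8-C6, with a hydrogen on C6 in each member. The right-hand side of each reaction is one molecule, a bicycle with C3 and C4 as its bridgehead atoms. Three bridges of two atoms join them: C1-C9, C8-C6, and the carbonyl carbon with the ring oxygen. In both members, the right-hand side has two bonds that the left-hand side has not: C3-C8 and C4-C6. No link between two atoms is gone. C8-C6 is a triple bond on the left-hand side and a double bond on the right-hand side. C3-C1 drops to a single bond, as does C9-C4, and C1-C9 rises to a double bond. The one group that is changed stands on C8: a hydrogen in the hydrogen member, a tert-butyl group in the tert-butyl member. On the left-hand side, this group sits on an alkyne carbon whose bonds change. On the right-hand side, it sits on that same atom, C8, with C3 and C6 as the neighbouring ring atoms.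

What is compared throughout is the electronic reaction energy in the gas phase; right-hand side less left-hand side, taken between the separate, relaxed molecules of the two sides: that is either member's reaction energy; lower means more negative or less positive, and a lower member is named only where the two differ by more than 1.0 kcal/mol; the same structures, those optimised at B3LYP-D3(BJ)/def2-SVP, are used at both levels.

For the reaction energy at B3LYP/def2-SVP the calculation returns -31.8 kcal/mol for the hydrogen member and -19.0 kcal/mol for the tert-butyl member, so that the hydrogen member lies 12.8 kcal/mol lower.

The hydrogen member's reaction energy at B3LYP-D3(BJ)/def2-SVP amounts to -38.8 kcal/mol, the tert-butyl member's to -31.2 kcal/mol; the difference comes to 7.6 kcal/mol, and the lower value belongs to the hydrogen member.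

Subtracting the hydrogen member's reaction energy from the tert-butyl member's gives the energy of a formal exchange: the tert-butyl member's reaction forwards, the hydrogen member's backwards.

From B3LYP/def2-SVP to B3LYP-D3(BJ)/def2-SVP, -7.0 kcal/mol is the shift of the hydrogen member's reaction energy and -12.2 kcal/mol that of the tert-butyl member's; that takes the difference from +12.8 kcal/mol to +7.6 kcal/mol: a change of 5.2 kcal/mol.

In this class, where 550 pairs of 320 reactions are counted, by size, reaction energies shift by 8.9 kcal/mol in the median and differences change by 1.2 kcal/mol; eight in ten differences change by no more than 2.3 kcal/mol; of 433 pairs with a lower member at B3LYP/def2-SVP, that member is still the lower at B3LYP-D3(BJ)/def2-SVP in 377, the other one in 4, and the call is too close in 52; this pair was itself counted for the class.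

For a pair of the class that was not counted, the difference at B3LYP/def2-SVP serves as the estimate at B3LYP-D3(BJ)/def2-SVP, to within 2.3 kcal/mol eight times out of ten; the ranking is kept in 377 of 433 ranked pairs; one reaction energy alone shifts by 8.9 kcal/mol in the median, at least double the 1.2 kcal/mol of a difference; whether either level is right in itself, these counts do not say.

This pair's own difference changes by 5.2 kcal/mol between the two settings, outside the rule's 2.3 kcal/mol; at B3LYP/def2-SVP as at B3LYP-D3(BJ)/def2-SVP, the lower reaction energy belongs to the hydrogen member.

How often such an estimate holds was counted on some computed cases of the class; for further cases it may hold less often.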